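A: Start with `C[SiH:2](C)[C@@H:1]1[CH:3]=[CH:7][CH:8]=[C:9]1Cl`. It is a five-membered carbon ring with a dimethylsilyl group on C1, the one saturated ring carbon, which also bears a hydrogen. C1 has two ring neighbours: C3 bears a hydrogen and C9 bears the chlorine. The ring double bonds are drawn at C3-C7 and C8-C9.

B: Silicon has two neighbouring carbons to go to, then?

A: Yes, and each of them makes a path. Path 1 is `C[SiH:2](C)[C@@H:1]1[CH:3]=[CH:7][CH:8]=[C:9]1Cl>>C[SiH:2](C)[C@H:3]1[CH:1]=[C:9](Cl)[CH:8]=[CH:7]1`. Si2-C3 forms and Si2-C1 breaks. C1-C9 rises to a double bond and C7-C8 rises to a double bond, while C3-C7 drops to a single bond and C8-C9 drops to a single bond.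

B: And path 2?

A: Path 2 is `C[SiH:2](C)[C@H:1]1[CH:3]=[CH:7][CH:8]=[C:9]1Cl>>C[SiH:2](C)[C@@:9]1(Cl)[CH:1]=[CH:3][CH:7]=[CH:8]1`. Its reactant is drawn as the mirror image of the one on path 1, but either enantiomer can take either path. Si2-C9 forms and Si2-C1 breaks. C1-C3 rises to a double bond and C8-C7 rises to a double bond, while C9-C8 drops to a single bond and C7-C3 drops to a single bond.

B: The bond from silicon to C1 breaks on both paths, and the ring keeps its five carbons. What differs in the drawn products?

A: The chlorine stays on C9 throughout. In `C[SiH:2](C)[C@@H:3]1[CH:7]=[CH:8][C:9](Cl)=[CH:1]1` silicon sits on C3 and C9 is a doubly bonded ring carbon. In `C[SiH:2](C)[C:9]1(Cl)[CH:1]=[CH:3][CH:7]=[CH:8]1` C9 is saturated and carries both silicon and chlorine.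

B: What would one expect from the structures alone?

A: The forecaster reasoned that any difference would come from what the chlorine does at or near the carbon taking up silicon. On path 2 the chlorine lone pairs and the two methyl groups on silicon should be pushed together at the transition state. The forecaster argued that the product of path 2 would have no compensating stabilisation. The forecaster thought that path 1 would leave the chlorine comfortably on its doubly bonded ring carbon. The forecaster expected that path 1 would have the lower barrier, and it guessed a figure for the gap. What follows is electronic energy at ωB97M-V/def2-TZVP on geometries from B3LYP-D3(BJ)/def2-SVP in the gas phase wherever nothing else is named, with each barrier counted from the reactant at its lowest located minimum. On the two barriers, the blind forecast that path 1 would have the lower barrier holds: the barrier in electronic energy above the reactant at its lowest located minimum at ωB97M-V/def2-TZVP//B3LYP-D3(BJ)/def2-SVP in the gas phase on path 1, 13.6 kcal/mol, is lower than that on path 2, 16.9 kcal/mol. As for the gap, the blind forecast of 2.0 kcal/mol for the gap by which path 1 would lie below the other, both barriers taken in electronic energy above the reactant at its lowest located minimum at ωB97M-V/def2-TZVP//B3LYP-D3(BJ)/def2-SVP in the gas phase, came out 1.3 kcal/mol too small, which counts as a hit.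

B: Put the two paths side by side for me.

A: Path 1 is favoured over path 2, of the paths computed. In the calculation, the barrier in electronic energy above the reactant at its lowest located minimum at ωB97M-V/def2-TZVP//B3LYP-D3(BJ)/def2-SVP in the gas phase of path 2 lies 3.3 kcal/mol above that of path 1.

B: What do the two saddle points look like? How far along are the bonds to silicon on each path?

A: By bond order is meant the Wiberg bond order in the IAO basis, by charge the IAO charge, at B3LYP-D3(BJ)/def2-SVP. The transition state is central in both paths. Bond by bond, at the transition state of path 1, Si2-C1 and Si2-C3 are about equally far along, and Si2-C1 and Si2-C9 are about equally far along at the transition state of path 2.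

B: And the atoms that the two paths share?

A: The two paths are about the same in the mean share of their change in bond order that the two forming and breaking bonds have made, the charge on Si2, the charge on C1 and the synchronicity, all at the transition state.

B: Which atoms can still be told apart?

A: The carbon taking up silicon is C3 on one path and C9 on the other. The optimised saddle points carry C3 with a charge of -0.24 e at the transition state of path 1, beside C9 with a charge of -0.10 e at the transition state of path 2.

B: What about the two product sides?

A: The reaction energy in electronic energy between the separate, relaxed molecules of the two sides at ωB97M-V/def2-TZVP//B3LYP-D3(BJ)/def2-SVP in the gas phase on path 1, 0.2 kcal/mol, is lower than that on path 2, 4.1 kcal/mol.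

B: And the barriers at the level of the geometries?

A: The barrier in electronic energy above the reactant at its lowest located minimum at B3LYP-D3(BJ)/def2-SVP in the gas phase on path 2, 18.8 kcal/mol, is higher than that on path 1, 15.6 kcal/mol.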